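`[CH2:7]=[N+:5]=[N-:4].C[C:2]([N+](=O)[O-])=[CH2:6]>>C[C:2]1([N+](=O)[O-])[CH2:7][N:5]=[N:4][CH2:6]1`

`[CH2:7]=[N+:5]=[N-:4].CS(=O)(=O)[C:2](C)=[CH2:6]>>CS(=O)(=O)[C:2]1(C)[CH2:7][N:5]=[N:4][CH2:6]1`

The two reactions shown share their class: either one, taken from left to right as drawn, is a 1,3-dipolar cycloaddition of a diazo compound to an alkene.

Both reactions share one left-hand partner, the diazo compound in which the methylene carbon C7 is bonded to N5 and N5 to the terminal N4, with a formal positive charge on N5 and a formal negative charge on N4. Both also share the skeleton of the alkene: a double bond C2-C6, a methylene end at C6, and a methyl group on C2. On the right-hand side of each reaction stands one molecule, a ring of five atoms running C2, C7, N5, N4, C6 and back to C2. That ring holds two bonds absent from the left-hand side: C7-C2 forms, and N4-C6 forms. C7-N5 drops to a single bond, C2-C6 drops to a single bond, and the formal charges on N5 and N4 are gone. The changed group is the one on C2. In the nitro member it is the nitro group, bonded through its nitrogen; in the methylsulfonyl member it is the methylsulfonyl group, bonded through its sulfur. On the left-hand side it sits on an alkene carbon, on the right-hand side on a ring carbon; on either side that carbon is C2, itself an atom whose bonds change.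

A difference of 1.0 kcal/mol or less is too close to call; above that, the lower reaction energy is the more negative or less positive one; the four numbers rest on the structures optimised at B3LYP-D3(BJ)/def2-SVP; either member's reaction energy is a difference between the separate, relaxed molecules of the two sides: right-hand side less left-hand side; neither the kind of energy nor the medium changes: each number is an electronic reaction energy in the gas phase.

At B3LYP-D3(BJ)/def2-SVP the reaction energy of the nitro member is -33.1 kcal/mol and that of the methylsulfonyl member -35.9 kcal/mol; the two differ by 2.8 kcal/mol, with the methylsulfonyl member the lower.

At ωB97M-V/def2-TZVP, -38.3 kcal/mol is computed as the reaction energy of the nitro member, -39.4 kcal/mol as that of the methylsulfonyl member; the methylsulfonyl member's reaction energy is the lower of the two, by 1.1 kcal/mol.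

On paper, the methylsulfonyl member's reaction forwards and the nitro member's backwards add up to an exchange, whose energy is the methylsulfonyl member's reaction energy less the nitro member's.

Putting ωB97M-V/def2-TZVP in place of B3LYP-D3(BJ)/def2-SVP shifts the nitro member's reaction energy by -5.2 kcal/mol and the methylsulfonyl member's by -3.5 kcal/mol; the difference reads -2.8 kcal/mol at B3LYP-D3(BJ)/def2-SVP and -1.1 kcal/mol at ωB97M-V/def2-TZVP and so changes by 1.7 kcal/mol.

For this class the count runs over 134 pairs, which draw on 154 reactions: by size, reaction energies shift by 5.8 kcal/mol in the median and differences change by 0.5 kcal/mol; eight in ten differences change by no more than 1.3 kcal/mol; of 94 pairs with a lower member at B3LYP-D3(BJ)/def2-SVP, that member is still the lower at ωB97M-V/def2-TZVP in 79, the other one in none, and the call is too close in 15; the pairs counted for the class include this pair.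

For a pair of the class that was not counted, the difference at B3LYP-D3(BJ)/def2-SVP serves as the estimate at ωB97M-V/def2-TZVP, to within 1.3 kcal/mol eight times out of ten; of the 94 ranked pairs the ranking survives in 79; single reaction energies are shifted at least twice as much, 5.8 kcal/mol against 0.5 kcal/mol in the median; whether either level is right in itself, these counts do not say.

In this pair the difference changes by 1.7 kcal/mol, outside the rule's 1.3 kcal/mol; at B3LYP-D3(BJ)/def2-SVP as at ωB97M-V/def2-TZVP, the lower reaction energy belongs to the methylsulfonyl member.

How often such an estimate holds was counted on some computed cases of the class; for further cases it may hold less often.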